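`[Au+:4]<-1(<-[P:5](C)(C)C)<-[CH:6]#[C:1]1CN[C:3]([C@@H]1CCN(C1)c1cc(C(F)(F)F)c(cc1)F)=[O:2]`

The groups that sit next to the metal Au4 are the ligand on P5 and the terminal alkyne C6-C1. This alkyne belongs to a propargylic amide: C1 carries a methylene, the methylene carries the amide nitrogen, and that nitrogen is bonded to the carbonyl carbon C3. C3 in turn bears a pyrrolidine ring, whose nitrogen holds a benzene ring with fluorine and trifluoromethyl groups on adjacent carbons. The step, starting from this gold-bound propargylic amide, runs as follows: `[Au+:4]<-1(<-[P:5](C)(C)C)<-[CH:6]#[C:1]1CN[C:3]([C@@H]1CCN(C1)c1cc(C(F)(F)F)c(cc1)F)=[O:2]>>[Au:4](/[CH:6]=[C:1]1/[O:2][C:3](=[NH+]C1)[C@H]1CN(CC1)c1cc(C(F)(F)F)c(cc1)F)<-[P:5](C)(C)C`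

OrbMol v2 (a neural network potential) supplied both geometries and energies. Arrows in the drawing mark atoms through which ligands lend electrons to the metal, and neighbouring carbons with arrows are held side-on as one unit. The step is the attack of an amide oxygen on an alkyne bound to gold. The ligands of Au4 at the start include trimethylphosphine. The whole bears one positive charge, and no counterion was included. In the drawing C1-O2 forms while Au4-C1 breaks.

The drawing leaves several matters open. How far apart are C1 and O2 in the transition state, and how far has Au4 moved from C1 by then? Does C6-C1 keep its alkyne length at that stage, and how far does the carbonyl O2-C3 stretch? Does the gold stay on C6 throughout, and does the line through P5, Au4 and C6 hold? How tall is the climb, and how far downhill does the step end?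

In the product, a new ring holds C1, O2, C3, the nitrogen and the methylene. Outside that ring, C6 bears hydrogen and gold and is doubly bonded to C1, while the nitrogen keeps its hydrogen and is doubly bonded to C3.

C1-O2 moves from 2.10 Å at the transition state to 1.47 Å at the end. Au4-C1 passes from 2.37 Å at the start to 2.79 Å at the transition state and to 3.02 Å at the end. At the transition state Au4-C6 reads 2.12 Å; it is 2.24 Å at the start and 2.06 Å at the end. At the saddle point C6-C1 is 1.24 Å; it is 1.22 Å at the start and 1.31 Å at the end. O2-C3 reads 1.23 Å at the saddle, against 1.21 Å at the start and 1.29 Å at the end. The angle P5-Au4-C6 moves from 173° in the transition state to 175° at the end.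

OrbMol v2 aims to copy ωB97M-V/def2-TZVPD, and a small network trained at that level on similar steps corrected the electronic energies. With the shape read, the energies of the step remain. The zero is the first minimum, in gas-phase electronic energy, where nothing else is named. The step takes a climb of 5.1 kcal/mol in electronic energy to the saddle point and meets an activation barrier of 5.1 kcal/mol in free energy (298 K, one atmosphere, Grimme's treatment of low modes). The barrier comes from one initial conformer. The step ends 8.0 kcal/mol below its start in electronic energy. In free energy at 298 K the end lies at -6.5 kcal/mol against the start. The product then faces 13.1 kcal/mol in electronic energy for the reverse step. The thermal terms come from the potential without the correction.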